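`C[Si](C)(C)O[C@@H:2]([O:3][CH:1]=[CH2:9])[CH:6]=[CH2:8]`

The two reactants differ at one position: C2 carries a trimethylsiloxy group in `C=CO[C@@H](C=C)O[Si](C)(C)C` and a tert-butyl group in `C=CO[C@@H](C=C)C(C)(C)C`. Everything else is shared, including the reaction itself, written for the trimethylsiloxy member as `C[Si](C)(C)O[C@@H:2]([O:3][CH:1]=[CH2:9])[CH:6]=[CH2:8]>>C[Si](C)(C)O/[CH:2]=[CH:6]\[CH2:8][CH2:9][CH:1]=[O:3]`. In each member C9-C8 forms and O3-C2 breaks, and the reacting atoms make up a ring of six atoms in a chair transition state. The varied group stands directly on C2, one end of the bond that breaks. C2 is joined to C6 and C6 to C8, and C8 is one end of the new bond. What does the exchange of one group for the other do to the barrier? And how do the two bonds at the saddle point respond, the one at the varied carbon and the one two bonds away from it?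

Barriers are counted from the reactant at its lowest located minimum; unless something else is named they are given in electronic energy, in the gas phase, at ωB97M-V/def2-TZVP//B3LYP-D3(BJ)/def2-SVP. In the calculation, from the trimethylsiloxy member to the tert-butyl member the barrier in electronic energy above the reactant at its lowest located minimum at ωB97M-V/def2-TZVP//B3LYP-D3(BJ)/def2-SVP in the gas phase goes up by 7.0 kcal/mol, from 30.4 kcal/mol to 37.4 kcal/mol.

Now the two saddle points. By bond order is meant the Wiberg bond order in the IAO basis, at B3LYP-D3(BJ)/def2-SVP. The bond to ask about is O3-C2, the one attached to the varied carbon. How long is it in each member, and how much of its change has it made? O3-C2 at the transition state of the tert-butyl member, 1.96 Å, is shorter than that bond at the transition state of the trimethylsiloxy member, 2.01 Å. In bond order, the share of its change in bond order that O3-C2 has made at the transition state of the trimethylsiloxy member, 63%, is larger than that at the transition state of the tert-butyl member, 57%.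

Then the new bond, C9-C8, with C8 two bonds from the varied carbon. How long is it, and how much has it changed? C9-C8 at the transition state of the trimethylsiloxy member, 2.51 Å, is longer than that bond at the transition state of the tert-butyl member, 2.36 Å. As for its bond order, the share of its change in bond order that C9-C8 has made at the transition state of the tert-butyl member, 31%, is larger than that at the transition state of the trimethylsiloxy member, 24%.

Each member can also be read on its own, with its two bonds set against each other. O3-C2 is further along than C9-C8 at the transition state of the trimethylsiloxy member, and at the transition state of the tert-butyl member, O3-C2 is further along than C9-C8. Across the pair, the transition state is central in both members.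

Where does the step end? For the two ends of the reaction, the reaction energy in electronic energy between the separate, relaxed molecules of the two sides at ωB97M-V/def2-TZVP//B3LYP-D3(BJ)/def2-SVP in the gas phase for the tert-butyl member, -13.1 kcal/mol, is higher than that for the trimethylsiloxy member, -15.4 kcal/mol. Set beside the first pair of barriers, the method of the geometry optimisation gives its own: the barrier in electronic energy above the reactant at its lowest located minimum at B3LYP-D3(BJ)/def2-SVP in the gas phase for the trimethylsiloxy member, 23.4 kcal/mol, is lower than that for the tert-butyl member, 31.3 kcal/mol.

Does the C9-C8 distance at the transition state go along with the barrier in this pair?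

In this pair the lower barrier in electronic energy above the reactant at its lowest located minimum at ωB97M-V/def2-TZVP//B3LYP-D3(BJ)/def2-SVP in the gas phase goes with the longer C9-C8 distance at the transition state.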